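`C/[CH:5]=[N+:3](/C)[O-:4].C/[CH:9]=[CH:1]/C`

Start with the ring of five atoms in which the bonds change, and walk round it with me: C5, N3, O4, C1, C9 and back to C5. Here is the step as drawn, with those labels on the reacting atoms: `C/[CH:5]=[N+:3](/C)[O-:4].C/[CH:9]=[CH:1]/C>>C[C@H:5]1[N:3](C)[O:4][C@@H:1](C)[C@@H:9]1C`. The step drawn here, read from left to right, is a 1,3-dipolar cycloaddition of a nitrone to an alkene.

Now read the left side of that equation with care. In one molecule, C5 carries a methyl group and a hydrogen, and it is doubly bonded to N3. N3 has a methyl group of its own and holds the formal positive charge. O4 is singly bonded to N3 and holds the formal negative charge. In the other molecule, C9 and C1 share a double bond, and each of these two carbons carries a methyl group and a hydrogen.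

Then read the right side. You see a ring of five atoms joined by single bonds, and the formal charges are gone. C5, C9 and C1 each keep their methyl group, and N3 keeps its own. Two bonds form in this step, C5-C9 and O4-C1. C5-N3 drops to a single bond, and C9-C1 drops to a single bond as well. The link between N3 and O4 is drawn single on both sides.

You need two conventions for the numbers ahead. The setting, unless another is named: electronic energy, B3LYP-D3(BJ)/def2-SVP, the gas phase, with a barrier measured from the complex of the two partners. The bond orders are of Wiberg's kind, in the IAO basis. The path has a single stage.

Now follow the path from the reactant end. Where does the transition state lie? The transition state comes at 45% of the stretch of the path in which the bonds change. And how does that place rate, early or late? Early or late is judged here by the bond orders: on average the two forming bonds have come 38% of their way at the transition state (early under 40%, late over 60%), which makes it early; the place on the way, in per cent of the stretch, is a second measure. Keep your eye on the two new bonds, C5-C9 and O4-C1: the point at 45% of the stretch of the path in which the bonds change has an electronic energy at B3LYP-D3(BJ)/def2-SVP in the gas phase of 18.0 kcal/mol above the complex of the two partners, with 2.16 Å for C5-C9 (bond order 0.40), 2.14 Å for O4-C1 (0.33). How high is the climb? The calculation gives a barrier that comes to 18.0 kcal/mol in electronic energy above the complex of the two partners at B3LYP-D3(BJ)/def2-SVP in the gas phase, with a barrier that comes to 21.9 kcal/mol in electronic energy above the complex of the two partners at ωB97M-V/def2-TZVP//B3LYP-D3(BJ)/def2-SVP in the gas phase beside it.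

Go on along the path, and look once more at C5-C9 and O4-C1: the point at 73% of the stretch of the path in which the bonds change has an electronic energy at B3LYP-D3(BJ)/def2-SVP in the gas phase of 5.9 kcal/mol above the complex of the two partners, with 1.80 Å for C5-C9 (bond order 0.79), 1.88 Å for O4-C1 (0.66). The path goes on beyond the point at 73% of that stretch: the energy there is still 28.3 kcal/mol above the minimum at the product end of the path. The step as a whole comes to a reaction energy of -22.4 kcal/mol in electronic energy between the minima at the two ends of the path at B3LYP-D3(BJ)/def2-SVP in the gas phase.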